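Look at which groups sit on the reacting atoms in this reaction: `CC(C)(C)[S@:4](=O)[O:3][CH2:8][C:7](C)=[CH2:5]>>CC(C)(C)[S:4](=O)([CH2:5][C:7](C)=[CH2:8])=[O:3]`. As drawn, from left to right, this step is a [2,3] rearrangement of an allyl sulfinate to an allyl sulfone. What does S4 carry in the reactant `[CH2:5]=[C:7](C)[CH2:8][O:3][S@@:4](=O)C(C)(C)C`? It carries a tert-butyl group, a doubly bonded oxygen and O3, and it is drawn as a stereocentre. What lies on the other side of O3? O3 is bonded to the methylene C8, C8 is bonded to C7, and C7 carries a methyl group and a double bond to the terminal methylene C5. Which bonds change? C5-S4 forms and C8-O3 breaks. C5-C7 drops to a single bond, while C7-C8 and O3-S4 each rise to a double bond. What is new in the product `[CH2:8]=[C:7](C)[CH2:5][S:4](=O)(=[O:3])C(C)(C)C`? S4 now bears two doubly bonded oxygens beside the tert-butyl group and the methylene C5, and C8 has become the terminal methylene. Barriers from the reactant at its lowest located minimum, in electronic energy, in the gas phase, on geometries optimised at B3LYP-D3(BJ)/def2-SVP. This step's barrier reads 35.6 kcal/mol at B3LYP-D3(BJ)/def2-SVP and 28.8 kcal/mol at B3LYP-D3(BJ)/def2-TZVP, a move by -6.8 kcal/mol. In its class the 98 steps computed alike have a median move of -7.1 kcal/mol; between -7.8 kcal/mol and -6.1 kcal/mol fall eight of ten moves: this step lies inside that span. The barrier at B3LYP-D3(BJ)/def2-TZVP of a next step computed alike is estimated by its barrier at B3LYP-D3(BJ)/def2-SVP with the class's median added, give or take 1.0 kcal/mol: in eight of ten cases or more a counted step stayed within the allowance. Before anything is added, this step's two barriers stand 6.8 kcal/mol apart; once the median is added the distance is 0.3 kcal/mol (the sum: 28.5 kcal/mol): within the allowance. The 98 steps counted do not include this step.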